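`CC(=O)/[CH:1]=[N+:4](\C)[CH2-:8].C[Se][CH:3]=[CH2:2]`

I take this one structure at a time. On seeing the structures, the forecaster thought the acetyl group on C1 would spread the negative charge of the ylide onto its oxygen. The forecaster then took the bare methylene carbon C8 to keep most of the carbanion character, which is probably mistaken, as that character should lie more on the acetyl-bearing C1. The forecaster reasoned that selenium would push electron density toward C2 and leave C3 as the electrophilic site. On those premises the forecaster judged C8 and C3 to be a matched pair. The forecaster reasoned that the acetyl-bearing carbon C1 would be slower to rehybridise. C8-C3 was therefore expected to be clearly more advanced at the transition state than C1-C2, and clearly shorter. The forecaster judged the dipole to be a stabilised one and the selenide to be only a weakly activated alkene. It expected that pair to set the height of the barrier. The forecaster reasoned that two new sigma bonds should more than pay for one pi bond and a delocalised dipole. That strongly exothermic balance should bring the transition state early, with both forming bonds still long.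

I go to the drawing now.

The step drawn here, read from left to right, is a 1,3-dipolar cycloaddition of an azomethine ylide to an alkene.

Partner A is `[CH2-:8]/[N+:4](C)=[CH:1]/C(C)=O`, which bears C1, N4 and C8, and partner B is `[CH2:2]=[CH:3][Se]C`, which bears C2 and C3. Partner A carries the acetyl group on C1 and a methyl group on N4. Partner B carries the selenomethyl group on C3. Two bonds form, C1-C2 and C8-C3. C2-C3 and C1-N4 each drop to a single bond. The product holds a five-membered ring with one nitrogen in it. That settles the atoms.

Next I go to the saddle point itself. The calculation finds a single imaginary frequency of 333i cm-1, and the path runs in one stage. The transition state is endo, with the acetyl carbonyl group s-cis to the reacting C1-N4 double bond. What lengths do the two new bonds have there? The optimised structure has C1-C2 at 2.38 Å at the transition state. The forecast of 2.40 Å for C1-C2 is 0.02 Å longer than the calculated value and counts as a hit. The other new bond comes in with C8-C3 at 2.33 Å. The forecast of 2.18 Å for C8-C3 is 0.15 Å shorter than the calculated value and counts as a hit. For scale, I set beside them C1-C2 at 1.54 Å at the product end of the path and C8-C3 at 1.56 Å.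

I look at the motion next. C1-C2 makes up 37% of the stretching of the two forming bonds in the imaginary mode, and C8-C3 makes up 63% of the stretching of the two forming bonds in the imaginary mode.

How far have the bonds come? I need the terms for that. The charges are IAO charges and the bond orders are of Wiberg's kind, in the IAO basis, at B3LYP-D3(BJ)/def2-SVP. The new bonds show a C1-C2 bond order of 0.29 at the transition state and a C8-C3 bond order of 0.31. The old bonds get their turn, and here I read a C2-C3 bond order of 1.61 and a C8-N4 bond order of 1.38. C1-C2 has made 26% of its change in bond order, and C8-C3 has made 30% of its change in bond order. C8-C3 and C1-C2 are about equally far along at the transition state. The lead of C8-C3, in bond order and in length, is smaller than the forecaster expected. On average the two forming bonds stand at 28% of their change in bond order at the transition state. The blind forecast that the transition state would be early holds: this is an early transition state.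

Where do the frontier orbitals stand? Partner A has the HOMO of partner A at -5.2 eV at B3LYP-D3(BJ)/def2-SVP and the LUMO of partner A at -1.5 eV at B3LYP-D3(BJ)/def2-SVP. Partner B has the HOMO of partner B at -5.7 eV at B3LYP-D3(BJ)/def2-SVP and the LUMO of partner B at -0.1 eV at B3LYP-D3(BJ)/def2-SVP. The gap from the HOMO of partner B to the LUMO of partner A at B3LYP-D3(BJ)/def2-SVP, 4.2 eV, is smaller than the gap from the HOMO of partner A to the LUMO of partner B at B3LYP-D3(BJ)/def2-SVP, 5.1 eV. Which way has charge run? Partner A has given up 0.13 e of charge at the transition state, and partner B has taken up 0.13 e of charge at the transition state.

Now the energies. Barriers are counted from the separated molecules; unless something else is named they are given in electronic energy, in the gas phase, at ωB97M-V/def2-TZVP//B3LYP-D3(BJ)/def2-SVP. Getting the first molecule ready takes 9.3 kcal/mol of electronic energy to distort partner A into its transition-state shape at B3LYP-D3(BJ)/def2-SVP in the gas phase. The second one asks for 9.4 kcal/mol of electronic energy to distort partner B into its transition-state shape at B3LYP-D3(BJ)/def2-SVP in the gas phase. Against these stands an electronic interaction energy of -18.8 kcal/mol between the two distorted partners at the transition state at B3LYP-D3(BJ)/def2-SVP in the gas phase. Across the whole step the calculation reaches a -59.0 kcal/mol reaction energy in electronic energy between the separate, relaxed molecules of the two sides at ωB97M-V/def2-TZVP//B3LYP-D3(BJ)/def2-SVP in the gas phase.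

One question is left: how high is the climb? The answer is a barrier in electronic energy above the separated molecules at ωB97M-V/def2-TZVP//B3LYP-D3(BJ)/def2-SVP in the gas phase that comes to 2.9 kcal/mol. The blind forecast of 13.0 kcal/mol for the barrier in electronic energy above the separated molecules at ωB97M-V/def2-TZVP//B3LYP-D3(BJ)/def2-SVP in the gas phase lies 10.1 kcal/mol over the calculated value.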